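Exam question: for the step `c1ccc(Cn2cnc3c([CH:8]=[CH2:4])ncnc32)cc1.C[C:9](C)C>>C[C:9](C)(C)[CH2:4][CH:8]c1ncnc2c1ncn2Cc1ccccc1`, how long are the changing bonds at the saddle point, how high is the barrier and where does the step finish?

C9, the radical carbon of the tert-butyl radical, carries three methyl groups. C4 is the methylene end of the vinyl group of the substrate and carries two hydrogens; its neighbour C8 carries one hydrogen and is bonded to a ring carbon of the fused heterocycle. That heterocycle joins a six-membered ring with two nitrogens to a five-membered ring with two nitrogens, and one of these nitrogens carries a benzyl group. As drawn, the step is an attack of a carbon radical on the unsubstituted end of a vinyl arene. One bond forms, C4-C9, and none breaks as drawn. C4-C8 falls to a single bond, and the product as drawn has its unpaired electron on C8, the carbon bonded to the ring.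

How close are C4 and C9 at the saddle, and how far has C4-C8 stretched there? The optimised structure shows a C4-C9 distance of 2.39 Å at the saddle point and C4-C8 at 1.35 Å in the transition state. Set beside these are C4-C8 at 1.33 Å at the reactant end, C4-C8 at 1.48 Å in the path's last minimum and C4-C9 at 1.55 Å at the end of the path.

How large is the barrier, and where does the step finish? OrbMol v2 (a neural network potential) provided both energies and geometries. In what comes next, the scale is gas-phase free energy (298 K, 1 atm, Grimme's treatment of low modes), from the two partners' complex. The computation finds a 5.9 kcal/mol barrier for the addition. The step closes with a reaction energy of -22.7 kcal/mol between the path's two minima. The start is one located arrangement of the partners, in one conformer, which need not be the lowest. The potential imitates ωB97M-V in def2-TZVPD.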